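Here is today's step; read it with me: `C[c:1]1oc(=O)[cH:3][cH:2][cH:6]1.CO[C:5]#[C:4]C>>CO[C:5]1=[C:4](C)[C@@H:3]2C(=O)O[C@@:1]1(C)[CH:6]=[CH:2]2`. What comes to mind at first sight? The forecaster pictured the pyrone ring as a four-carbon diene with its ends at C3 and C1. The forecaster reasoned that the alkyne would supply the two-carbon partner.

The step drawn here, read from left to right, is a Diels-Alder reaction of a 2-pyrone with an alkyne. Partner A is `C[c:1]1[cH:6][cH:2][cH:3]c(=O)o1`, which bears C1, C2, C3 and C6, and partner B is `C[C:4]#[C:5]OC`, which bears C4 and C5. Now look at the atoms themselves. C1 carries a methyl group and the ring oxygen, and C3 stands next to the lactone carbonyl. On the alkyne, C4 carries a methyl group and C5 carries the methoxy group. Two bonds form, C3-C4 and C1-C5. In the product C2-C6 rises to a double bond, while C3-C2 and C6-C1 drop to single bonds and C4-C5 drops from a triple to a double bond.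

What would you predict for the two new bonds? The forecaster reasoned that the methoxy oxygen would donate into the triple bond and make C4 the nucleophilic end. It reasoned, mistakenly, that C3 would be the electrophilic end of the ring through its conjugation to the carbonyl, which in fact makes the far end, C1, the electrophilic one. Pairing C4 with C3 on that mistaken premise, C3-C4 should be the shorter forming bond at the transition state. C1-C5 should trail it and be considerably longer.

And the height of the climb? The forecaster argued that the pyrone would have to give up the stabilisation of its ring. It argued that an alkyne would be a stiff and unwilling partner. The forecaster reasoned that the match it saw between the two partners should pull the other way. From these opposing pulls the forecaster inferred a figure for the barrier. The transition state was expected to be central overall.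

Now to the calculation. The level is ωB97M-V/def2-TZVP//B3LYP-D3(BJ)/def2-SVP in the gas phase and the energies are given in free energy (low modes after Grimme, 1 atm), unless something else is named; a barrier is counted from the complex of the two partners. How high is the climb, then? The computed step has a barrier in free energy (low modes after Grimme, 1 atm) above the complex of the two partners at ωB97M-V/def2-TZVP//B3LYP-D3(BJ)/def2-SVP in the gas phase that comes to 31.4 kcal/mol. The blind forecast of 26.0 kcal/mol for the barrier in free energy (low modes after Grimme, 1 atm) above the complex of the two partners at ωB97M-V/def2-TZVP//B3LYP-D3(BJ)/def2-SVP in the gas phase came out 5.4 kcal/mol too low. The whole step comes with a reaction energy of -30.8 kcal/mol in free energy (low modes after Grimme, 1 atm) between the minima at the two ends of the path at ωB97M-V/def2-TZVP//B3LYP-D3(BJ)/def2-SVP in the gas phase. Which pair of frontier orbitals lies closer in energy? The gap from the HOMO of partner B to the LUMO of partner A at B3LYP-D3(BJ)/def2-SVP, 4.4 eV, is smaller than the gap from the HOMO of partner A to the LUMO of partner B at B3LYP-D3(BJ)/def2-SVP, 8.0 eV.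

Turn now to the geometry of the saddle point. Start with the bond to C3: the optimised structure has C3-C4 measuring 2.34 Å at the transition state. The forecast of 2.12 Å for C3-C4 came out 0.22 Å too short. Its partner bond shows C1-C5 measuring 2.17 Å. The forecast of 2.60 Å for C1-C5 came out 0.43 Å too long. The path closes with C3-C4 measuring 1.54 Å at the product end of the path and C1-C5 measuring 1.54 Å.

For the electronic side you need one convention: the bond orders are of Wiberg's kind, in the IAO basis and the charges are IAO charges, at B3LYP-D3(BJ)/def2-SVP. Along the path the bonds change in one stage. The two partners carry a net charge of 0.01 e on partner A at the transition state and a net charge of -0.01 e on partner B at the transition state. Inside the ring of partner A you find a bond order of 1.45 for C2-C6 at the transition state, a bond order of 1.42 for C3-C2 and a bond order of 1.33 for C6-C1. Between the alkyne carbons stands a bond order of 2.28 for C4-C5. The two forming bonds carry a bond order of 0.27 for C3-C4 and a bond order of 0.34 for C1-C5. C3-C4 has covered 28% of the way to its product bond order, and C1-C5 has covered 36% of the way to its product bond order. On average the two forming bonds stand at 32% of their change in bond order. Where on the path does the saddle point stand? The blind forecast that the transition state would be central does not hold: the transition state is early.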